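How high is the barrier of this step, and which of its many numbers counts as "the barrier"?

Let us look at the drawing first: `CC(=O)[C:6]1=[CH:11][C@H:7]2[C:1](=O)[O:8][C@:3]1(C(F)(F)F)[CH:9]=[CH:5]2>>O=[C:1]=[O:8].CC(=O)[c:6]1[c:3](C(F)(F)F)[cH:9][cH:5][cH:7][cH:11]1`. The bridge of the reactant is a lactone. Its carbonyl carbon C1 is bonded to C7 and to the ring oxygen O8, and O8 is bonded to C3. C3 carries the trifluoromethyl group, and its ring neighbour C6 carries the acetyl group. The bonds that break are C7-C1 and C3-O8, which frees carbon dioxide and leaves a benzene ring with the acetyl and trifluoromethyl groups on neighbouring atoms.

The step drawn here, read from left to right, is a retro-Diels-Alder loss of carbon dioxide from the bicyclic adduct of a 2-pyrone and an alkyne.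

The forecaster reasoned that the new benzene ring and the release of carbon dioxide should make the reaction energy negative. The forecaster expected the developing benzene ring to stabilise the transition state. It reasoned that the trifluoromethyl group should polarise the breaking C3-O8 bond. The acetyl group on C6 should add further stabilisation. The forecaster concluded that the barrier should stay below that of an unsubstituted lactone.

One convention comes first: barriers are counted from the reactant at its lowest located minimum; unless something else is named they are given in electronic energy, in the gas phase, at ωB97M-V/def2-TZVP//B3LYP-D3(BJ)/def2-SVP. The climb to the saddle point comes out as a 20.5 kcal/mol barrier in electronic energy above the reactant at its lowest located minimum at ωB97M-V/def2-TZVP//B3LYP-D3(BJ)/def2-SVP in the gas phase.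

The blind forecast of 26.0 kcal/mol for the barrier in electronic energy above the reactant at its lowest located minimum at ωB97M-V/def2-TZVP//B3LYP-D3(BJ)/def2-SVP in the gas phase came out 5.5 kcal/mol too high.

The bare electronic energy is the first rung of a ladder. Next comes an 18.9 kcal/mol barrier in electronic energy with zero-point energy above the reactant at its lowest located minimum at ωB97M-V/def2-TZVP//B3LYP-D3(BJ)/def2-SVP in the gas phase. The rung after that is a 19.1 kcal/mol barrier in enthalpy above the reactant at its lowest located minimum at ωB97M-V/def2-TZVP//B3LYP-D3(BJ)/def2-SVP in the gas phase. Then the calculation has an 18.8 kcal/mol barrier in free energy (harmonic, 1 atm) above the reactant at its lowest located minimum at ωB97M-V/def2-TZVP//B3LYP-D3(BJ)/def2-SVP in the gas phase. Seen as a shift, going from electronic energy to free energy (harmonic, 1 atm) at B3LYP-D3(BJ)/def2-SVP in the gas phase lowers the barrier, counted from the reactant at its lowest located minimum, by 1.7 kcal/mol.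

The treatment of low modes after Grimme gives each vibration an entropy between that of a harmonic oscillator and that of a free rotor, nearer the rotor the softer the vibration, while zero-point energy and enthalpy stay harmonic. With it, the saddle point stands at an 18.8 kcal/mol barrier in free energy (low modes after Grimme, 1 atm) above the reactant at its lowest located minimum at ωB97M-V/def2-TZVP//B3LYP-D3(BJ)/def2-SVP in the gas phase. Switching the standard state brings an 18.8 kcal/mol barrier in free energy (harmonic, 1 M) above the reactant at its lowest located minimum at ωB97M-V/def2-TZVP//B3LYP-D3(BJ)/def2-SVP in the gas phase. Both changes at once bring an 18.8 kcal/mol barrier in free energy (low modes after Grimme, 1 M) above the reactant at its lowest located minimum at ωB97M-V/def2-TZVP//B3LYP-D3(BJ)/def2-SVP in the gas phase.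

And from where is the count made? The path has a starting minimum of its own, and from it comes a 20.5 kcal/mol barrier in electronic energy above the minimum at the reactant end of the path at ωB97M-V/def2-TZVP//B3LYP-D3(BJ)/def2-SVP in the gas phase.

Now to where the step leads. The path ends with a -47.4 kcal/mol reaction energy in electronic energy between the minima at the two ends of the path at ωB97M-V/def2-TZVP//B3LYP-D3(BJ)/def2-SVP in the gas phase. A second value is a -53.6 kcal/mol reaction energy in electronic energy between the minima at the two ends of the path at B3LYP-D3(BJ)/def2-SVP in the gas phase. The step also has a -43.6 kcal/mol reaction energy in electronic energy between the separate, relaxed molecules of the two sides at ωB97M-V/def2-TZVP//B3LYP-D3(BJ)/def2-SVP in the gas phase.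

The blind forecast of -43.0 kcal/mol for the reaction energy in electronic energy between the separate, relaxed molecules of the two sides at ωB97M-V/def2-TZVP//B3LYP-D3(BJ)/def2-SVP in the gas phase came out 0.6 kcal/mol too high, which counts as a hit.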